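What happens to the hydrogen on sulfur in this adduct, and how high is the climb?

Good question, and the place to begin is the reactant end of the path, with the structures themselves. The reaction as drawn is `C[S@@H+:7][Si-:4](c1ccc(Br)cc1)c1ccc(Br)cc1>>C[S:7][SiH:4](c1ccc(Br)cc1)c1ccc(Br)cc1`. The step drawn here, read from left to right, is a shift of a hydrogen from sulfur to silicon in the Lewis adduct of a silylene with a single thiol molecule, the second half of the insertion into the S-H bond, computed in the gas phase.

Take the drawing slowly: every number further on refers back to these atoms. Read the left side atom by atom. S7 carries a methyl group, the hydrogen H7 and a formal positive charge. It is bonded to Si4, which carries a formal negative charge and two phenyl rings, each with a bromine para to silicon. Si4 holds no hydrogen on this side.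

Now read the right side. Both formal charges are gone. S7 carries the methyl group and Si4, and Si4 carries the two rings, S7 and the former H7. Counting the bonds at each atom helps. Si4 has three bonds on the left and four on the right, with Si4-H7 as the new bond. S7 has three bonds on the left and two on the right. S7-H7 breaks. The methyl group and the two rings keep their places. The atoms to follow are H7, S7 and Si4.

Two conventions hold for all that comes next: energies are given in electronic energy at B3LYP-D3(BJ)/def2-SVP in the gas phase and a barrier is counted from the minimum at the reactant end of the path, unless something else is named, and the bond orders are of Wiberg's kind, in the IAO basis.

With those in place, watch H7 between S7 and Si4 on the computed path: 4% into the stretch of the path in which the bonds change, the electronic energy at B3LYP-D3(BJ)/def2-SVP in the gas phase stands at 6.8 kcal/mol above the minimum at the reactant end of the path; Si4-H7 is 2.33 Å long (bond order 0.06), S7-H7 is 1.37 Å long (0.91).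

Where does the transition state lie? The transition state is reached at 61% of the stretch of the path in which the bonds change.

Your second point was the height. How high does the transition state stand? The calculation gives a barrier of 13.3 kcal/mol at B3LYP-D3(BJ)/def2-SVP in the gas phase, in electronic energy, above the minimum at the reactant end of the path. Beside it stands a barrier of 16.2 kcal/mol at ωB97M-V/def2-TZVP//B3LYP-D3(BJ)/def2-SVP in the gas phase, in electronic energy, above the minimum at the reactant end of the path.

Is that transition state early, central or late? Early or late is judged here by the bond orders: on average the two forming and breaking bonds have come 56% of their way at the transition state (early under 40%, late over 60%), which makes it central; the place on the way, in per cent of the stretch, is a second measure.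

Of the path as a whole, the path runs in one stage.

Now return to H7, with S7 and Si4 on either side of it: 72% into the stretch of the path in which the bonds change, the electronic energy at B3LYP-D3(BJ)/def2-SVP in the gas phase stands at 12.5 kcal/mol above the minimum at the reactant end of the path; Si4-H7 is 1.59 Å long (bond order 0.65), S7-H7 is 1.74 Å long (0.31).

The point at 72% of that stretch is not the path's end: its energy stands 59.4 kcal/mol above the minimum at the product end of the path. The step as drawn comes out with a -46.9 kcal/mol reaction energy at B3LYP-D3(BJ)/def2-SVP in the gas phase, in electronic energy, between the minima at the two ends of the path.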